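`Fc1ccc([C@@H:9]2[CH2:6][CH:3]=[N:1]2)cc1>>Fc1ccc(/[CH:9]=[N:1]/[CH:3]=[CH2:6])cc1`

`c1ccc([C@H:9]2[N:1]=[CH:3][CH2:6]2)nc1>>c1ccc(/[CH:9]=[N:1]/[CH:3]=[CH2:6])nc1`

Taken from left to right as drawn, the one reaction is a four-electron ring opening of a 1-azetine and so is the other.

Both reactions share one core on each side, and the same labelled atoms change their bonds in each. Every left-hand side is a four-membered ring of one nitrogen and three carbons. In ring order its atoms are N1, C3, C6 and C9, with the double bond between N1 and C3. Every right-hand side is an open chain, its atoms in the order C9, N1, C3, C6. The bond C6-C9 breaks, so the ring is open and C6 stands at the end of the chain as a methylene carbon. C3-C6 rises to a double bond, N1-C9 rises to a double bond, and C3-N1 drops to a single bond. C9 is a stereocentre as drawn on the left-hand side and has lost that role on the right-hand side.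

The one thing changed from member to member is the group on C9. The 4-fluorophenyl member carries its fluorine on the ring carbon opposite the one bonded to C9. The 2-pyridyl member has its ring nitrogen next to the ring carbon bonded to C9. On both sides of each reaction the group sits directly on C9, an atom whose bonds change. On the left-hand side that atom is an end of the breaking bond, and on the right-hand side it is the carbon end of the double bond to N1.

Right-hand side less left-hand side, taken between the reactant and the product, each at its lowest located minimum: that is either member's reaction energy; two reaction energies within 1.0 kcal/mol of each other are too close to call; otherwise the more negative one is named as the lower; reactants and products keep their gas-phase structures, and the solvent model is applied to these in a single-point calculation; the four reaction energies are electronic energies, computed at B3LYP-D3(BJ)/def2-SVP.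

Taken in the gas phase, the reaction energy is -16.2 kcal/mol in the 4-fluorophenyl member's case and -14.5 kcal/mol in the 2-pyridyl member's: the 4-fluorophenyl member is lower in reaction energy by 1.7 kcal/mol.

The 4-fluorophenyl member has a reaction energy of -15.3 kcal/mol in a conductor-like polarizable continuum model of acetonitrile, the 2-pyridyl member one of -13.6 kcal/mol; the two differ by 1.7 kcal/mol, with the 4-fluorophenyl member the lower.

The difference, the 2-pyridyl member's reaction energy less the 4-fluorophenyl member's, is itself a reaction energy: that of a formal exchange, the 2-pyridyl member's reaction run forwards and the 4-fluorophenyl member's run backwards.

The shifts from the gas phase to the conductor-like model of acetonitrile are +0.9 kcal/mol (the 4-fluorophenyl member) and +0.9 kcal/mol (the 2-pyridyl member); the difference is +1.7 kcal/mol both times: unchanged to the tenth.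

Within the class (313 counted pairs from 264 reactions), by size, reaction energies shift by 0.9 kcal/mol in the median and differences change by 0.4 kcal/mol; eight in ten differences change by no more than 0.8 kcal/mol; a lower member is named in the gas phase in 232 pairs; in the conductor-like model of acetonitrile that member stays lower in 218, gives way in none, and the call is too close in 14; this pair was itself counted.

If the pair is a new one of this class, take the difference as it stands in the gas phase and use that value in the conductor-like model of acetonitrile: eight pairs out of ten stay within 0.8 kcal/mol; the ranking is kept in 218 of 232 ranked pairs; one reaction energy alone shifts by 0.9 kcal/mol in the median, at least double the 0.4 kcal/mol of a difference; the counts compare one setting with the other and give no verdict on the continuum model.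

In this pair the difference is the same to the tenth at both settings, within the rule's 0.8 kcal/mol; in the gas phase as in the conductor-like model of acetonitrile, the lower reaction energy belongs to the 4-fluorophenyl member.

How often such an estimate holds was counted on some computed cases of the class; for further cases it may hold less often.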